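Which bonds change in this rearrangement of one molecule, what barrier does it have in two kinds of calculation, and what is to be allowed on a next step of its class? In `C=[C:7]([CH:6]=[N+:2]=[C-:4]C)[CH2:1]C>>C=[C:7]=[CH:6]/[N:2]=[C:4](/C)[CH2:1]C`, C7 carries a terminal methylene group and, through C1, an ethyl group, and its third neighbour is C6, a carbon with one hydrogen; C4, at the far end of the chain, bears a methyl group. In this step, as in every member of its class, a carbon-carbon bond forms, a carbon-carbon bond breaks, a carbon-carbon single bond becomes a double bond and a carbon-nitrogen double bond becomes a single bond; the members are steps that start from one molecule, all from a public data set and recomputed here. In the steps of one class the same bonds change and the same ones share an atom; the members have at most 9 non-hydrogen atoms.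

The reactant `C=[C:7]([CH:6]=[N+:2]=[C-:4]C)[CH2:1]C` is an open chain that runs from C7 through C6 and N2 to C4, with cumulated double bonds at N2: one to C6, one to C4. N2 carries a formal positive charge and C4 a formal negative charge. C7 is double-bonded to its methylene carbon and singly bonded to C1 and C6. In the step, C1-C7 breaks and C1-C4 forms, and the ethyl group ends up on the other end of the chain. In the same step C6-C7 rises to a double bond and C6-N2 drops to a single bond. The product `C=[C:7]=[CH:6]/[N:2]=[C:4](/C)[CH2:1]C` has formal charges on none of its atoms. C7 is now the centre of an allene, with double bonds to the methylene carbon and to C6, and C4 bears the ethyl group beside its methyl group.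

On geometries from B3LYP-D3(BJ)/def2-SVP throughout: electronic energies in the gas phase, with barriers from the minimum at the reactant end of the path. From B3LYP-D3(BJ)/def2-SVP to ωB97M-V/def2-TZVP this step's barrier goes from 70.5 kcal/mol to 69.1 kcal/mol: by -1.4 kcal/mol. Over 38 steps of the class, computed alike, that change has a median of +0.7 kcal/mol; its middle eight tenths run from -3.6 kcal/mol to +3.0 kcal/mol: this step lies inside that span. The class's median move, +0.7 kcal/mol, is smaller than the allowance, so it is the allowance that counts; for a next step computed alike expect the barrier at ωB97M-V/def2-TZVP within 4.3 kcal/mol of its barrier at B3LYP-D3(BJ)/def2-SVP plus the class's median: it held in eight of ten or more of these steps. With nothing added this step's barriers at B3LYP-D3(BJ)/def2-SVP and at ωB97M-V/def2-TZVP lie 1.4 kcal/mol apart; with the median added the sum reads 71.2 kcal/mol and misses by 2.1 kcal/mol: within the allowance; here the barrier at B3LYP-D3(BJ)/def2-SVP taken as it is lies nearer than the sum. This step is one of the 38 steps counted.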